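Two bonds have to be broken in `O=[S:4]1(=O)[CH2:6][CH:8]=[C:7](C2CCC2)[CH2:3]1>>O=[S:4]=O.C1CC([C:7]([CH:8]=[CH2:6])=[CH2:3])C1`: C6-S4 and C3-S4. No bond has to be made between atoms that start out unconnected. The rest of the work is a change of bond order along the carbons. C6-C8 rises to a double bond. C7-C3 rises to a double bond. C8-C7 drops to a single bond.

Look at the starting sulfone, `O=[S:4]1(=O)[CH2:6][CH:8]=[C:7](C2CCC2)[CH2:3]1`. It is a five-membered ring of S4, C6, C8, C7 and C3, with one carbon-carbon double bond in the ring, between C7 and C8. S4 holds two doubly bonded oxygens and is tied to the two methylene carbons, C3 and C6. C8 carries one hydrogen, and C7 carries the cyclobutyl group. The two sides of the ring are therefore different: C3 stands next to the substituted carbon C7, and C6 stands next to C8 with its hydrogen.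

Now follow the atoms across the arrow. S4 leaves with both its oxygens as sulfur dioxide, `O=S=O`, with no carbon attached. The four carbons stay linked as an open chain, C3, C7, C8, C6, and that chain is the backbone of the diene `[CH2:6]=[CH:8][C:7](=[CH2:3])C1CCC1`. C3 and C6 are its two terminal methylene carbons. The cyclobutyl group stays on C7, and its four-membered ring is the same on both sides of the arrow. One molecule goes in, two come out, and the ring that held the sulfur is gone. How high is the barrier to pulling sulfur dioxide out of this ring?

No structure was relaxed in a solvent: each number there rests on single points at the gas-phase geometries and is set against the gas phase; energies are electronic, at B3LYP-D3(BJ)/def2-SVP, the barrier counted from the minimum at the reactant end of the path; 0.5 kcal/mol or less counts as about the same.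

For this loss of sulfur dioxide, the calculation finds a barrier of 19.3 kcal/mol in the gas phase.

For acetonitrile, the conductor-like model raises the barrier by 1.6 kcal/mol; SMD raises it by 1.8 kcal/mol.

For toluene, the conductor-like model raises the barrier by 1.0 kcal/mol; SMD raises it by 1.2 kcal/mol.

Of the two solvents in the conductor-like model, acetonitrile gives the higher barrier, by 0.6 kcal/mol.

Both C6-S4 and C3-S4 end at S4, the one ring atom that leaves the carbon chain.

Charges are IAO charges.

The labelled atoms are the sulfur S4 and the four ring carbons C3, C6, C7 and C8 as drawn: C6-S4 and C3-S4 break, C6-C8 and C7-C3 rise to double bonds, and C8-C7 drops to a single bond.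

The labelled atoms bear 0.67 e less charge, whatever its sign, at the transition state than at the reactant end of the path.

Of every 100 steps computed alike whose labelled atoms bear over 0.10 e less charge, signs aside, at the transition state, acetonitrile in the conductor-like model lowers the barrier in 31, leaves it about the same in 36 and raises it in 33: this step is one of the 33 with the higher barrier; in SMD acetonitrile raises this step's barrier. With the geometries unchanged, a better level, ωB97M-V/def2-TZVP, gives this step a gas-phase barrier of 35.0 kcal/mol.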